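A: The forecaster saw only the structures, the bonds that change, the level, the medium and what was asked. It saw no number of the calculation.

B: What did the structures show?

A: The drawn step runs `Fc1ccc([C:8]2=[C:6](C(F)(F)F)[CH2:1][N:2]=[N:7][CH2:5]2)cc1>>Fc1ccc([C:8]([C:6](C(F)(F)F)=[CH2:1])=[CH2:5])cc1.[N:2]#[N:7]`.

B: Walk me through the ring.

A: It has six atoms: C1, N2, N7, C5, C8 and C6. C8 and C6 share a double bond, and so do N2 and N7. C8 carries the fluorophenyl group and C6 the trifluoromethyl group. C1-N2 and C5-N7 break, dinitrogen leaves, and C1 and C5 become the methylene ends of the diene.

A: As drawn, from left to right, this step is a retro-Diels-Alder loss of dinitrogen from a 3,6-dihydropyridazine to a diene.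

B: What did the forecaster make of that?

A: The forecaster expected a strong driving force, with dinitrogen as a very stable fragment and a conjugated diene on the other side. It reasoned that a cyclic azo compound should lose dinitrogen easily, and it guessed one figure for the barrier.

B: And the transition state?

A: The forecaster reasoned that so exothermic a step should pass an early transition state. It expected C1-N2 and C5-N7 to be stretched only moderately at that point.

B: Any difference between those two bonds?

A: The forecaster expected a small one. With C5 next to the aryl-bearing C8, C5-N7 should be a little longer than C1-N2.

B: Now the calculation. Where do the energies stand?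

A: The level is ωB97X-D/def2-TZVP//B3LYP-D3(BJ)/def2-SVP in the gas phase and the energies are given in electronic energy, unless something else is named; a barrier is counted from the reactant at its lowest located minimum. The step comes out with a reaction energy in electronic energy between the separate, relaxed molecules of the two sides at ωB97X-D/def2-TZVP//B3LYP-D3(BJ)/def2-SVP in the gas phase that comes to -34.0 kcal/mol.

B: How high is the saddle point?

A: Keeping the structures of the saddle point and of the minima on both sides as B3LYP-D3(BJ)/def2-SVP gave them, the barrier in electronic energy above the reactant at its lowest located minimum in the gas phase is 10.9 kcal/mol at B3LYP-D3(BJ)/def2-SVP, 9.0 kcal/mol at B3LYP-D3(BJ)/def2-TZVP, 12.0 kcal/mol at M06-2X/6-311+G(d,p), 13.0 kcal/mol at M06-2X/6-31G(d) and 14.3 kcal/mol at ωB97X-D/def2-TZVP. The blind forecast of 31.0 kcal/mol for the barrier in electronic energy above the reactant at its lowest located minimum at ωB97X-D/def2-TZVP//B3LYP-D3(BJ)/def2-SVP in the gas phase was 16.7 kcal/mol too high.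

B: What kind of point stands at the top?

A: The structure there has a single imaginary frequency of 540i cm-1, and the path runs in one stage.

B: Take the breaking bonds one at a time.

A: The optimised ring starts with C1-N2 at 1.50 Å at the reactant end of the path, and the saddle point has C1-N2 at 1.84 Å at the transition state. The forecast of 2.12 Å for C1-N2 was 0.28 Å too long. On the other side of the ring, the start has C5-N7 at 1.50 Å at the reactant end of the path, and the saddle point has C5-N7 at 1.84 Å at the transition state. The forecast of 2.18 Å for C5-N7 was 0.34 Å too long.

B: Beyond the lengths, what do the bonds look like at the saddle point?

A: The bond orders are of Wiberg's kind, in the IAO basis and the charges are IAO charges, at B3LYP-D3(BJ)/def2-SVP. The breaking pair shows C1-N2 with a bond order of 0.57 at the transition state and C5-N7 with a bond order of 0.57. Among the carbon bonds of the ring stand C1-C6 with a bond order of 1.29, C8-C5 with a bond order of 1.28 and C6-C8 with a bond order of 1.46. The nitrogen pair has N7-N2 with a bond order of 2.38.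

B: How do the two breaking bonds compare along the path?

A: Along the path C5-N7 and C1-N2 change together. C5-N7 and C1-N2 are about equally far along at the transition state.

B: And in the motion of the saddle point itself?

A: C1-N2 makes up 49% of the stretching of the two breaking bonds in the imaginary mode, and C5-N7 makes up 51% of the stretching of the two breaking bonds in the imaginary mode.

B: Where on the path does the saddle point lie?

A: The two breaking bonds have made 40% of their change in bond order on average at the transition state. The blind forecast that the transition state would be early does not hold: the saddle point is central.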